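The forecaster thought at once of an acyl transfer from oxygen to nitrogen. Let us put the structures on the board and see what that means. The reactant is `[H]/[N:6]=[CH:4]/[O:7][C:2](C)=O` and the product is `C[C:2](=O)[NH:6][CH:4]=[O:7]`. In the reactant the acetyl carbon C2 hangs on O7, O7 is joined to C4, and C4 carries a double bond to N6, which bears one hydrogen. In the product the acetyl group stands on N6, and C4 holds O7 as a formyl oxygen. Two bonds are exchanged. C2-N6 forms. C2-O7 breaks. Between them, C4-N6 drops to a single bond and O7-C4 rises to a double bond. We count the atoms that take part, C2, O7, C4 and N6, and we see that they close a ring of four atoms at the transition state.

Now the forecaster's line of thought, which we retell before we look at any number. The forecaster pictured the nitrogen lone pair adding to C2 while the oxygen departs. It reasoned that the chain of four atoms would force a nearly square arrangement at the saddle point. The forecaster argued that overlap between the lone pair and the carbonyl pi system of C2 would be poor in such a ring, since the nitrogen would have to approach in the plane of the ring. It reasoned that this should push the barrier above what an open aminolysis between two molecules would cost. The forecaster thought that the methyl group on C2 would change little in this. On the geometry, the forecaster pictured C2 as roughly tetrahedral, held partway between the two heteroatoms. It reasoned that the nitrogen would be a better nucleophile than the oxygen would be a leaving group in this ring. The forecaster expected the step to release energy, because it held that the product would conjugate both carbonyl groups with the nitrogen lone pair. The forecaster inferred that the new bond to nitrogen should still be long and that the old bond to oxygen should be stretched only in part. The transition state was expected to be central.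

We turn to the calculation, geometry first. For reference, the calculation gives a C2-O7 distance of 1.40 Å at the reactant end of the path, and for the new bond a C2-N6 distance of 1.41 Å at the product end of the path. At the saddle point it finds 1.92 Å for C2-N6 and 1.83 Å for C2-O7 at the transition state. How far have the bonds themselves gone there? A word on definitions: the bond orders are of Wiberg's kind, in the IAO basis and the charges are IAO charges. The calculation gives a C2-N6 bond order of 0.41 at the transition state and a C2-O7 bond order of 0.42. The two bonds inside the chain show an O7-C4 bond order of 1.36 and a C4-N6 bond order of 1.60. On the average of the exchange, the two forming and breaking bonds have made 47% of their change in bond order on average. As for the course of the path, along the path the bonds change in one stage.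

What does the climb cost? Our convention: energies are given in electronic energy at B3LYP-D3(BJ)/def2-SVP in the gas phase, unless something else is named, and a barrier is counted from the minimum at the reactant end of the path. The calculation gives a 20.9 kcal/mol barrier in electronic energy above the minimum at the reactant end of the path at B3LYP-D3(BJ)/def2-SVP in the gas phase. For the whole step it gives a reaction energy of -22.5 kcal/mol in electronic energy between the minima at the two ends of the path at B3LYP-D3(BJ)/def2-SVP in the gas phase.

Now we go through the guesses one by one. On the height of the climb: the blind forecast of 29.0 kcal/mol for the barrier in electronic energy above the minimum at the reactant end of the path at B3LYP-D3(BJ)/def2-SVP in the gas phase came out 8.1 kcal/mol too high. On the bond to nitrogen: the blind forecast of 1.90 Å for C2-N6 at the transition state came out 0.02 Å too short, which counts as a hit. On the bond to oxygen: the forecast of 1.75 Å for C2-O7 came out 0.08 Å too short, which counts as a hit. On the place of the saddle point along the path: the blind forecast that the transition state would be central holds: the saddle point is central.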